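`C[N+:1](C)([O-:6])[CH2:4][C:5]#[C:7]c1ccccc1Cl`

The question: how high is the barrier of this step, and what is its reaction energy, at each of several levels of theory applied to structures optimised at a single one of them?

N1 carries two methyl groups and O6; N1 bears a formal positive charge and O6 a formal negative charge. The fourth substituent on N1 is the methylene carbon C4. C4 is joined to C5, one end of a carbon-carbon triple bond. The other end, C7, holds a benzene ring with a chlorine atom on the ring carbon next to the point of attachment. O6 and C7 share no bond on the left side, and three atoms, N1, C4 and C5, lie between them along the chain.

The step as drawn is `C[N+:1](C)([O-:6])[CH2:4][C:5]#[C:7]c1ccccc1Cl>>C[N:1](C)[O:6][C:7](c1ccccc1Cl)=[C:5]=[CH2:4]`. As drawn, from left to right, this step is a [2,3] shift of propargylamine N-oxides to O-allenyl hydroxylamines. Reading the two sides against each other, C7-O6 forms and C4-N1 breaks. C5-C4 rises to a double bond, and C7-C5 is drawn triple on the left and double on the right. On the right, O6 stands between N1 and C7, N1 keeps both methyl groups and carries no formal charge, and C4 is the methylene end of a chain of three carbons joined by two double bonds.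

The saddle point and the minima on both sides were optimised at B3LYP-D3(BJ)/def2-SVP, and every other level here is a single point on those structures. Two questions are open. What barrier does each level give? How far does each single point lie from the value at the level of the geometry?

Unless something else is named, an energy here is an electronic energy at B3LYP-D3(BJ)/def2-SVP in the gas phase and a barrier is counted from the reactant at its lowest located minimum. The reference for this saddle point is a barrier of 15.0 kcal/mol at B3LYP-D3(BJ)/def2-SVP in the gas phase, in electronic energy, above the reactant at its lowest located minimum. The single points are taken one functional name after another. The opening single point gives a barrier of 15.4 kcal/mol at B3LYP/6-31G(d)//B3LYP-D3(BJ)/def2-SVP in the gas phase, in electronic energy, above the reactant at its lowest located minimum. The second gives a barrier of 17.9 kcal/mol at B3LYP-D3(BJ)/def2-TZVP//B3LYP-D3(BJ)/def2-SVP in the gas phase, in electronic energy, above the reactant at its lowest located minimum. The third gives a barrier of 24.9 kcal/mol at ωB97M-V/def2-TZVP//B3LYP-D3(BJ)/def2-SVP in the gas phase, in electronic energy, above the reactant at its lowest located minimum. The fourth gives a barrier of 24.5 kcal/mol at ωB97X-D/6-311+G(d,p)//B3LYP-D3(BJ)/def2-SVP in the gas phase, in electronic energy, above the reactant at its lowest located minimum.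

Now the reaction energies, which compare the two drawn ends of the step, taken in the same sequence. The reference is a reaction energy of -14.5 kcal/mol at B3LYP-D3(BJ)/def2-SVP in the gas phase, in electronic energy, between the reactant and the product, each at its lowest located minimum. The opening single point gives a reaction energy of -14.6 kcal/mol at B3LYP/6-31G(d)//B3LYP-D3(BJ)/def2-SVP in the gas phase, in electronic energy, between the reactant and the product, each at its lowest located minimum. The second gives a reaction energy of -9.4 kcal/mol at B3LYP-D3(BJ)/def2-TZVP//B3LYP-D3(BJ)/def2-SVP in the gas phase, in electronic energy, between the reactant and the product, each at its lowest located minimum. The third gives a reaction energy of -9.6 kcal/mol at ωB97M-V/def2-TZVP//B3LYP-D3(BJ)/def2-SVP in the gas phase, in electronic energy, between the reactant and the product, each at its lowest located minimum. The fourth gives a reaction energy of -7.6 kcal/mol at ωB97X-D/6-311+G(d,p)//B3LYP-D3(BJ)/def2-SVP in the gas phase, in electronic energy, between the reactant and the product, each at its lowest located minimum.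

That leaves the barriers set against the level of the geometry, one single point at a time. From B3LYP-D3(BJ)/def2-SVP to B3LYP/6-31G(d)//B3LYP-D3(BJ)/def2-SVP the barrier, counted from the reactant at its lowest located minimum, moves by 0.4 kcal/mol: the two values count as about the same; both barriers are in electronic energy in the gas phase. From B3LYP-D3(BJ)/def2-SVP to B3LYP-D3(BJ)/def2-TZVP//B3LYP-D3(BJ)/def2-SVP the barrier, counted from the reactant at its lowest located minimum, rises by 2.9 kcal/mol; both barriers are in electronic energy in the gas phase. From B3LYP-D3(BJ)/def2-SVP to ωB97M-V/def2-TZVP//B3LYP-D3(BJ)/def2-SVP the barrier, counted from the reactant at its lowest located minimum, rises by 9.9 kcal/mol; both barriers are in electronic energy in the gas phase. From B3LYP-D3(BJ)/def2-SVP to ωB97X-D/6-311+G(d,p)//B3LYP-D3(BJ)/def2-SVP the barrier, counted from the reactant at its lowest located minimum, rises by 9.5 kcal/mol; both barriers are in electronic energy in the gas phase.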